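`[CH2:5]=[O+:8][O-:1].Fc1ccccc1[CH:2]=[CH2:6]>>Fc1ccccc1[CH:2]1[CH2:5][O:8][O:1][CH2:6]1`

`[CH2:5]=[O+:8][O-:1].CC(C)(C)[CH:2]=[CH2:6]>>CC(C)(C)[CH:2]1[CH2:5][O:8][O:1][CH2:6]1`

The two reactions shown share their class: either one, taken from left to right as drawn, is a 1,3-dipolar cycloaddition of a carbonyl oxide to an alkene.

Both reactions start from the same carbonyl oxide, `[CH2:5]=[O+:8][O-:1]`: the methylene carbon C5 is double-bonded to the positively charged oxygen O8, and O8 carries the negatively charged oxygen O1. The second molecule on each left-hand side is an alkene with a double bond between C2 and C6, where C6 is a plain methylene end and C2 bears one group. Each right-hand side holds one molecule, a five-membered ring of three carbons and two oxygens, running C2, C5, O8, O1, C6 and back to C2.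

Two new bonds appear in that ring: C5-C2 forms and O1-C6 forms. C5-O8 drops to a single bond, C2-C6 drops to a single bond, and both formal charges are gone.

The one group that changes stands directly on C2, an atom whose bonds change: on an alkene carbon on the left-hand side, on a ring carbon bonded to C5 and C6 on the right-hand side. In the 2-fluorophenyl member, C2 is bonded to a benzene ring, and the fluorine stands further off, on the ring carbon next to the point of attachment. In the tert-butyl member, C2 is bonded to a carbon bearing three methyl groups.

Which member has the lower, that is the more negative, reaction energy is said only for differences above 1.0 kcal/mol; the reaction energies compared are electronic ones, from the single level B3LYP-D3(BJ)/def2-SVP; both reaction energies are defined alike: the difference between the separate, relaxed molecules of the two sides, with the left-hand side subtracted; structures are not part of the comparison: reactants and products are the gas-phase ones in both media.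

The 2-fluorophenyl member's reaction energy in the gas phase amounts to -65.1 kcal/mol, the tert-butyl member's to -66.7 kcal/mol; the tert-butyl member's reaction energy is the lower of the two, by 1.6 kcal/mol.

In a conductor-like polarizable continuum model of acetonitrile the 2-fluorophenyl member shows a reaction energy of -60.3 kcal/mol, the tert-butyl member one of -63.0 kcal/mol; the two differ by 2.7 kcal/mol, with the tert-butyl member the lower.

Run the tert-butyl member's reaction forwards and the 2-fluorophenyl member's backwards, on paper: the energy of that exchange is the tert-butyl member's reaction energy less the 2-fluorophenyl member's.

The step from the gas phase to the conductor-like model of acetonitrile changes the reaction energy of the 2-fluorophenyl member by +4.8 kcal/mol and that of the tert-butyl member by +3.7 kcal/mol; the difference was -1.6 kcal/mol and becomes -2.7 kcal/mol: a change of 1.1 kcal/mol.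

For 196 pairs from 175 reactions of the class, one reaction energy shifts by 4.6 kcal/mol and a pair's difference by 0.6 kcal/mol (median sizes); in eight pairs out of ten the difference changes by 1.1 kcal/mol at most; ranking is possible in the gas phase for 136 pairs: in the conductor-like model of acetonitrile the ranking comes out the same in 127, opposite in none, too close to call in 9; this pair was itself counted.

If a further pair from the class is to be judged, the difference in the gas phase serves as the estimate in the conductor-like model of acetonitrile, to within 1.1 kcal/mol eight times out of ten; of the 136 ranked pairs the ranking survives in 127; one reaction energy alone shifts by 4.6 kcal/mol in the median, at least double the 0.6 kcal/mol of a difference; the accuracy of the continuum model is not what these counts test.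

Carried over unchanged, this pair's difference would be off by 1.1 kcal/mol, within the 1.1 kcal/mol allowed; the tert-butyl member stays the lower member, in the gas phase and in the conductor-like model of acetonitrile.

How often such an estimate holds was counted on some computed cases of the class; for further cases it may hold less often.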